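How high is the barrier of the step `COCc1cc(C)[n:5][c:4]([N:8]=[N+:2]=[N-:1])c1>>COCc1cc(C)[n:5]2[c:4](c1)[n:8][n:2][n:1]2`, and which quantity does the word barrier stand for here?

In the six-membered ring, N5 has C4 on one side and the carbon bearing the methyl group on the other. C4 carries the azide group through N8, and the methoxymethyl group sits on the ring carbon opposite N5. The azide chain runs from N8 through N2 to its end atom, N1. N5 and N1 are the atoms that meet: N5-N1 forms, and no bond breaks as drawn. The product therefore has a five-membered ring fused to the six-membered one. The step drawn here, read from left to right, is an azide-tetrazole ring closure.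

Three questions are open. How high is the saddle point between these two minima? How does that height change from one kind of energy to the next? And what do other levels give on the same geometries?

The setting, unless another is named: electronic energy, ωB97M-V/def2-TZVP//B3LYP-D3(BJ)/def2-SVP, the gas phase, with a barrier measured from the reactant at its lowest located minimum. The calculation assigns this step a 19.3 kcal/mol barrier above the reactant at its lowest located minimum, in electronic energy at ωB97M-V/def2-TZVP//B3LYP-D3(BJ)/def2-SVP in the gas phase.

Now the kinds of energy, beginning with the vibrational correction at the zero of each minimum. The same saddle point then shows an 18.9 kcal/mol barrier above the reactant at its lowest located minimum, in electronic energy with zero-point energy at ωB97M-V/def2-TZVP//B3LYP-D3(BJ)/def2-SVP in the gas phase. Going from electronic energy to electronic energy with zero-point energy at B3LYP-D3(BJ)/def2-SVP in the gas phase moves the barrier, counted from the reactant at its lowest located minimum, by 0.4 kcal/mol: the two values count as about the same.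

The enthalpy of activation is the difference in enthalpy between the saddle point and the reactant, which adds thermal and pressure-volume terms to the energy with its zero-point part. For this step the result is an 18.2 kcal/mol barrier above the reactant at its lowest located minimum, in enthalpy at ωB97M-V/def2-TZVP//B3LYP-D3(BJ)/def2-SVP in the gas phase. Going from electronic energy to enthalpy at B3LYP-D3(BJ)/def2-SVP in the gas phase lowers the barrier, counted from the reactant at its lowest located minimum, by 1.1 kcal/mol.

Free energy is the next kind, and the step has a 20.1 kcal/mol barrier above the reactant at its lowest located minimum, in free energy (harmonic, 1 atm) at ωB97M-V/def2-TZVP//B3LYP-D3(BJ)/def2-SVP in the gas phase. A different treatment of the low modes brings a 19.7 kcal/mol barrier above the reactant at its lowest located minimum, in free energy (low modes after Grimme, 1 atm) at ωB97M-V/def2-TZVP//B3LYP-D3(BJ)/def2-SVP in the gas phase. The choice of standard state comes next, with a 20.1 kcal/mol barrier above the reactant at its lowest located minimum, in free energy (harmonic, 1 M) at ωB97M-V/def2-TZVP//B3LYP-D3(BJ)/def2-SVP in the gas phase. With both choices made, the step has a 19.7 kcal/mol barrier above the reactant at its lowest located minimum, in free energy (low modes after Grimme, 1 M) at ωB97M-V/def2-TZVP//B3LYP-D3(BJ)/def2-SVP in the gas phase. Going from electronic energy to free energy (low modes after Grimme, 1 M) at B3LYP-D3(BJ)/def2-SVP in the gas phase moves the barrier, counted from the reactant at its lowest located minimum, by 0.4 kcal/mol: the two values count as about the same.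

The last question concerns the level, with the geometries left untouched. Keeping the structures of the saddle point and of the minima on both sides as B3LYP-D3(BJ)/def2-SVP gave them, the barrier in electronic energy above the reactant at its lowest located minimum in the gas phase is 19.4 kcal/mol at B3LYP-D3(BJ)/def2-SVP, 22.8 kcal/mol at M06-2X/def2-TZVP, 19.2 kcal/mol at PBE0-D3(BJ)/def2-TZVP, 21.0 kcal/mol at ωB97X-D/def2-TZVP and 19.3 kcal/mol at ωB97M-V/def2-TZVP. Taking the levels one at a time against the level of the geometry, in electronic energy in the gas phase, the change from B3LYP-D3(BJ)/def2-SVP to M06-2X/def2-TZVP//B3LYP-D3(BJ)/def2-SVP raises the barrier, counted from the reactant at its lowest located minimum, by 3.4 kcal/mol. For the next one, in electronic energy in the gas phase, the change from B3LYP-D3(BJ)/def2-SVP to ωB97X-D/def2-TZVP//B3LYP-D3(BJ)/def2-SVP raises the barrier, counted from the reactant at its lowest located minimum, by 1.6 kcal/mol. For the third, in electronic energy in the gas phase, the change from B3LYP-D3(BJ)/def2-SVP to PBE0-D3(BJ)/def2-TZVP//B3LYP-D3(BJ)/def2-SVP moves the barrier, counted from the reactant at its lowest located minimum, by 0.2 kcal/mol: the two values count as about the same.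

Where does the step lead? The step has a reaction energy that comes to -1.1 kcal/mol between the minima at the two ends of the path, in electronic energy at B3LYP-D3(BJ)/def2-SVP in the gas phase. It also has a reaction energy that comes to -6.4 kcal/mol between the minima at the two ends of the path, in electronic energy at ωB97M-V/def2-TZVP//B3LYP-D3(BJ)/def2-SVP in the gas phase.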